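What stands on the reacting atoms of `c1ccc(O[C:4]([CH2:5][CH2:9][CH:3]=[CH2:8])=[CH2:7])cc1`? C4 carries the phenoxy oxygen, a double bond to the methylene end C7, and a single bond to the methylene C5. C5 is joined to the methylene C9, C9 to C3, and C3 holds a double bond to the terminal C8. The chain C7, C4, C5, C9, C3, C8 therefore has a double bond at each end and a single bond in the middle.

Which bonds must change to reach `c1ccc(O[C:4](=[CH2:5])[CH2:7][CH2:8][CH:3]=[CH2:9])cc1`? C8-C7 forms and C9-C5 breaks. C3-C9 rises to a double bond, and so does C5-C4. C8-C3 drops to a single bond, and so does C4-C7. Stripped of its labels, the product is again `C=CCCC(=C)Oc1ccccc1`, the very molecule that went in. At the saddle point the reacting atoms form a ring of six atoms, in the boat shape. The geometries come from optimisation at B3LYP-D3(BJ)/def2-SVP, the saddle point and the minima on both sides alike; each other level is a single point on them.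

A sceptic wants to know how high the climb is, and what the answer owes to the level that is named with it. Before any energy the convention has to be fixed: energies are given in electronic energy at B3LYP-D3(BJ)/def2-SVP in the gas phase, unless something else is named, and a barrier is counted from the reactant at its lowest located minimum.

What does the dispersion term do to the number? Here, at B3LYP-D3(BJ)/def2-SVP, in electronic energy, the D3(BJ) dispersion term lowers the barrier, counted from the reactant at its lowest located minimum, by 2.6 kcal/mol.

What does the change of basis set do? The computed answer is that in electronic energy in the gas phase, the change from B3LYP-D3(BJ)/def2-SVP to B3LYP-D3(BJ)/def2-TZVP//B3LYP-D3(BJ)/def2-SVP moves the barrier, counted from the reactant at its lowest located minimum, by 0.8 kcal/mol, which counts as about the same.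

And what comes of going to the last level of the set? In that case, in electronic energy in the gas phase, the change from B3LYP-D3(BJ)/def2-SVP to ωB97X-D/def2-SVP//B3LYP-D3(BJ)/def2-SVP raises the barrier, counted from the reactant at its lowest located minimum, by 7.0 kcal/mol.

With the shifts told, how high does each barrier itself stand? Level by level, on the geometries optimised at B3LYP-D3(BJ)/def2-SVP, the saddle point's and those of the minima on both sides, the barrier in electronic energy above the reactant at its lowest located minimum in the gas phase comes to 39.7 kcal/mol at B3LYP-D3(BJ)/def2-SVP, 42.3 kcal/mol at B3LYP/def2-SVP, 38.9 kcal/mol at B3LYP-D3(BJ)/def2-TZVP and 46.7 kcal/mol at ωB97X-D/def2-SVP.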